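`CN(C)C(=O)C[CH2:3][c:5]1[n:4][o:1][c:8](=O)[o:6]1`

Look at the drawing with me: a chain of two methylene carbons joins a dimethylamide group to a ring, and the methylene carbon at the ring end, C3, is bonded to C5, as you see in `CN(C)C(=O)C[CH2:3][c:5]1[n:4][o:1][c:8](=O)[o:6]1>>CN(C)C(=O)C[CH2:3][N:4]=[C:5]=[O:6].O=[C:8]=[O:1]`.

As drawn, from left to right, this step is a loss of carbon dioxide from a dioxazolone to an isocyanate (the Lossen type).

What is the reactant? It is one molecule, with a ring of five atoms and a side chain. Start at C5 and you meet N4, O1, C8 and O6, and O6 closes back onto C5. C8 carries a carbonyl oxygen outside the ring, and that oxygen has no label. What else sits at the reacting atoms? C3 carries two hydrogens, and hydrogen sits on no ring atom.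

And the right-hand side? You have two separate molecules there: the isocyanate, with N4, C5 and O6 in a row at the end of the chain, and carbon dioxide, with C8 between O1 and the unlabelled oxygen.

Which bonds change? C3 passes from C5 to N4: C3-C5 breaks and C3-N4 forms. N4-O1 breaks, and C8-O6 breaks. C5-O6 rises to a double bond, and O1-C8 rises to a double bond.

Electronic energies in the gas phase are used throughout; both levels are run on one set of geometries, from B3LYP-D3(BJ)/def2-SVP; a reaction energy is the difference between the separate, relaxed molecules of the two sides.

The reaction energy of this step is -37.3 kcal/mol at M06-2X/def2-TZVP, -35.7 kcal/mol at ωB97M-V/def2-TZVP; the shift is +1.6 kcal/mol.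

In this class, with 256 steps counted, the shift has its median at +1.6 kcal/mol; +1.4 kcal/mol to +1.9 kcal/mol holds eight of ten; among those counted, this step lies inside that span.

On a further step of the class, the reaction energy at ωB97M-V/def2-TZVP is estimated as the one at M06-2X/def2-TZVP plus 1.6 kcal/mol, give or take 0.3 kcal/mol, that span's farthest reach from its median; that margin is on the change of level alone.

On this step -37.3 kcal/mol plus 1.6 kcal/mol gives -35.7 kcal/mol, which is the value computed at ωB97M-V/def2-TZVP to the tenth.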